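`[CH:3]#[N+:1][S-:4].CO[C:9]#[CH:6]>>CO[c:9]1[cH:3][n:1][s:4][cH:6]1`

`C[C:3]#[N+:1][S-:4].CO[C:9]#[CH:6]>>CO[c:9]1[c:3](C)[n:1][s:4][cH:6]1`

Each of the two reactions drawn here, read from left to right, is a 1,3-dipolar cycloaddition of a nitrile sulfide to an alkyne.

Same in the hydrogen member and the methyl member: the alkyne, with a methoxy group on C9 and a hydrogen on C6, and the nitrile sulfide core, C3 triple-bonded to N1 and N1 carrying S4, with the formal plus on N1 and the formal minus on S4. The bond changes are shared too: C3-C9 forms and S4-C6 forms, two new bonds, and nothing breaks outright. C3-N1 and C9-C6, both triple as drawn, end up as ring bonds of the product. The one thing changed is the group on C3: the hydrogen member has a hydrogen there, the methyl member a methyl group. That places the change directly on a reacting atom, one that takes on a new bond. Each product is an isothiazole, a ring of five atoms. Going round it: N1, C3, C9, C6, S4. In that ring the methoxy group on C9 neighbours the group on C3.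

Every barrier below is an electronic energy at B3LYP-D3(BJ)/def2-SVP; each structure is the one optimised in the gas phase, with the solvent model added by a single-point calculation; gaps of 1.0 kcal/mol or less are left uncalled; both members' barriers are counted from the separated molecules. In the gas phase, the hydrogen member has a barrier of 6.5 kcal/mol and the methyl member one of 6.7 kcal/mol; at 0.2 kcal/mol apart the two are too close to call. In a conductor-like polarizable continuum model of acetonitrile the calculation gives 10.1 kcal/mol for the hydrogen member and 11.3 kcal/mol for the methyl member; the gap is 1.2 kcal/mol, and the lower barrier is the hydrogen member's. The barriers move by +3.6 kcal/mol for the hydrogen member and by +4.6 kcal/mol for the methyl member between the gas phase and the conductor-like model of acetonitrile: the gap (the methyl member's barrier less the hydrogen member's) goes from +0.2 kcal/mol to +1.2 kcal/mol and so moves by 1.0 kcal/mol. For the 312 pairs counted in this class, which 247 reactions make up, a single barrier moves by a median of 2.4 kcal/mol, the gap of a pair by a median of 0.2 kcal/mol, signs left aside; eight of ten gaps stay within 0.6 kcal/mol; the order that is called in the gas phase, in 99 pairs, stands in the conductor-like model of acetonitrile in 75, is turned round in none and is too close to call in 24; the count takes in this pair too. Should a further pair of this class come up, the gap in the gas phase stands for the gap in the conductor-like model of acetonitrile, give or take 0.6 kcal/mol in eight cases of ten; a barrier by itself moves by 2.4 kcal/mol in the median, at least twice as far as a gap (0.2 kcal/mol); none of these numbers says how accurate the continuum model is. This pair's own move of the gap, 1.0 kcal/mol, lies beyond the 0.6 kcal/mol that covers eight cases of ten; too close to call in the gas phase, the pair's order is called in the conductor-like model of acetonitrile: the hydrogen member has the lower barrier.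

How often such an estimate holds was counted on some computed cases of the class; for further cases it may hold less often.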